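Question: for the step `C(/c1c(nn(c1Oc1c(cccc1)OC(F)(F)F)C)C)=N/OCc1[c:5](c(nn1C)CC)[Cl:2].[O-:6][c:1]1ccccc1>>c1(n(C)nc([c:5]1[O:6][c:1]1ccccc1)CC)CO/N=C\c1c(nn(c1Oc1ccccc1OC(F)(F)F)C)C.[Cl-:2]`, what does "the barrier" mean, and which numbers can be quoted for its one saddle point?

C5-O6 forms and C5-Cl2 breaks. In the substrate, C5 is a carbon of a five-membered ring with two adjacent nitrogens, and it bears Cl2; in the phenoxide, O6 is bonded to C1 and carries the negative charge. In the products, C5 bears O6 and Cl2 stands alone as chloride. Everything else in the substrate is drawn the same on both sides. What happens here is an attack of an anionic nucleophile at an aromatic carbon that bears a halogen.

How high is the saddle point in the plain electronic count? What becomes of that number when the kind of energy changes? From where is it counted, given that two partners can lie apart or in contact? And what energy lies between the two sides of the step?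

For the answer, gas-phase electronic energy is meant, measured from the separate molecules, unless noted. The origin of the coordinates and energies is OrbMol v2, which is a neural network potential. On that footing this step has a barrier of 20.6 kcal/mol, in electronic energy, above the isolated molecules. The barrier comes from one starting conformer.

The next kind of energy available is free energy, with its low modes treated after Grimme. That treatment counts each vibration as something between a plain oscillator and a free rotor, and the softer the vibration, the closer to the rotor. Free energy (1 atm, 298 K, low modes treated after Grimme) instead of electronic energy raises the barrier from the isolated molecules by 12.9 kcal/mol. The step then carries a barrier of 33.5 kcal/mol, in free energy, above the separated molecules.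

Now the count itself: for two partners, does it run from the separate molecules or from the pair in contact? The electronic barrier is 20.4 kcal/mol higher from the two partners' complex than from the isolated molecules. On that second zero this step has a barrier of 41.0 kcal/mol, in electronic energy, above the partners' complex. The free-energy figure on the same zero is a barrier of 40.0 kcal/mol, in free energy, above the complex of the two partners.

The step shows a reaction energy of -23.1 kcal/mol, in electronic energy, between the two end minima, the products staying together as one complex (a count from the complex of the reactants, not from the separate molecules). The potential aims to copy ωB97M-V with def2-TZVPD. To match DFT on similar steps, the energy of the saddle point was lowered by three tenths of a kcal/mol.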